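I start at the reactant end of the path, with the two partners as they are drawn. The step is `CC(C)[C:11]1=[CH:1][CH2:8][CH2:7][CH:12]=[C:10]1C.[CH:2]#[CH:3]>>CC(C)[c:11]1[c:10](C)[cH:12][cH:7][cH:8][cH:1]1.[CH2:2]=[CH2:3]`. On the left stand a ring of six carbons and an alkyne. The ring carries an isopropyl group and a methyl group on neighbouring carbons. I pin the labels down. C11 bears the isopropyl group and C10 the methyl group. C1-C11 and C10-C12 are drawn double. C1 and C12 each hold one hydrogen. C7 and C8 are the two ring carbons that each hold two hydrogens, and they are bonded to each other. One hydrogen on C7 is H7. One hydrogen on C8 is H8. C2 and C3 share a triple bond and each holds one hydrogen.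

On the right the ring is a benzene ring, its six ring bonds drawn alike, and C2 and C3 share a double bond. I count what must change. Two bonds break: H7-C7 and C8-H8. Two bonds form: H7-C2 and H8-C3. So H7 goes from C7 to C2, and H8 goes from C8 to C3.

The step drawn here, read from left to right, is a transfer of two hydrogens from a cyclohexadiene to an alkyne, drawn as one step.

Ring bonds shift as well, and I need a scale for them. Charges are IAO charges and bond orders are Wiberg bond orders in the IAO basis. In the drawn structures C7-C8 gains double-bond character, and so do C7-C12, C8-C1 and C11-C10.

Now the energies. Unless something else is named, barriers are counted from the complex of the two partners and given in electronic energy, in the gas phase, at B3LYP-D3(BJ)/def2-SVP.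

I look at the four bonds H7-C2, H8-C3, H7-C7 and C8-H8. At 7% of the stretch of the path in which the bonds change, the electronic energy at B3LYP-D3(BJ)/def2-SVP in the gas phase is 15.8 kcal/mol above the complex of the two partners, with H7-C2 at 1.91 Å (bond order 0.05), H8-C3 at 1.90 Å (0.05), H7-C7 at 1.10 Å (0.88), C8-H8 at 1.10 Å (0.88).

Where does the transition state lie on this stretch? The transition state comes at 49% of the stretch of the path in which the bonds change. How far have the bonds come there? Judged by how far the bond changes have come at the transition state, 34% on average (under 40% early, over 60% late), the transition state is early; the per cent of the stretch says where it lies on the way, which is another measure. Is any of H7-C2, H8-C3, H7-C7 and C8-H8 ahead of the others there? At the transition state, H7-C2, H8-C3, H7-C7 and C8-H8 are about equally far along.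

How high is that point? The calculation gives a barrier of 28.3 kcal/mol at B3LYP-D3(BJ)/def2-SVP in the gas phase, in electronic energy, above the complex of the two partners. Beside it stands a barrier of 38.5 kcal/mol at ωB97M-V/def2-TZVP//B3LYP-D3(BJ)/def2-SVP in the gas phase, in electronic energy, above the complex of the two partners.

Do H7-C2 and H8-C3 change together or one after the other? Along the path H7-C2 and H8-C3 change together. And H7-C7 with C8-H8? Along the path H7-C7 and C8-H8 change together. Along the path the bonds change in one stage.

I hold on to C2 and C3 now and follow H7 and H8 onward. At 100% of the stretch of the path in which the bonds change, the electronic energy at B3LYP-D3(BJ)/def2-SVP in the gas phase is 33.3 kcal/mol below the complex of the two partners, with H7-C2 at 1.08 Å (bond order 0.90), H8-C3 at 1.08 Å (0.90), H7-C7 at 1.87 Å (0.05), C8-H8 at 1.87 Å (0.05). At 100% of that stretch the path is not yet at its end: the energy there lies 21.4 kcal/mol above the minimum at the product end of the path. The step carries a -54.7 kcal/mol reaction energy at B3LYP-D3(BJ)/def2-SVP in the gas phase, in electronic energy, between the minima at the two ends of the path.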